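`CC/[CH:8]=[N+:3](/C)[O-:6].CO[CH:9]=[CH2:7]>>CC[C@H:8]1[N:3](C)[O:6][C@@H:9](OC)[CH2:7]1`

`C/[CH:8]=[N+:3](/C)[O-:6].CO[CH:9]=[CH2:7]>>CO[C@H:9]1[O:6][N:3](C)[C@@H:8](C)[CH2:7]1`

The two reactions shown share their class: either one, taken from left to right as drawn, is a 1,3-dipolar cycloaddition of a nitrone to an alkene.

One change separates the two: the group on C8 of the nitrone is ethyl in the ethyl member and methyl in the methyl member. Left-hand side, each reaction: two separate molecules. One is the nitrone, with C8 double-bonded to N3; N3 has a formal plus charge and a methyl group, and O6 on N3 has a formal minus charge. The other is the alkene, where C7 is a methylene end, double-bonded to C9, and C9 carries the methoxy group. Right-hand side, each reaction: one molecule, a five-membered ring running C8, N3, O6, C9, C7 and back to C8, with no formal charges left. Bonds new on the right, the same for both members: C8-C7 forms and O6-C9 forms. Those two close the ring. C8-N3 drops to a single bond, and C7-C9 drops to a single bond. Now the position of the changed group. In the nitrone it stands directly on C8, one of the atoms whose bonds change. In the ring it is on C8 as well, a ring carbon bonded to N3 and C7.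

Reaction energies are ranked with their signs, the more negative being the lower, and not ranked at 1.0 kcal/mol or less apart; either member's reaction energy is a difference between the separate, relaxed molecules of the two sides: right-hand side less left-hand side; the four numbers rest on the structures optimised at B3LYP-D3(BJ)/def2-SVP; gas phase and electronic energy are common to the four reaction energies.

The reaction energies at B3LYP/def2-SVP are -26.3 kcal/mol (the ethyl member) and -27.4 kcal/mol (the methyl member): the methyl member is lower in reaction energy by 1.1 kcal/mol.

The ethyl member's reaction energy at B3LYP-D3(BJ)/def2-SVP amounts to -32.5 kcal/mol, the methyl member's to -32.6 kcal/mol; neither is named as the lower, since 0.1 kcal/mol is too close to call.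

The methyl member's reaction energy less the ethyl member's equals the energy of an exchange on paper, in which the methyl member's reaction runs forwards and the ethyl member's backwards.

From B3LYP/def2-SVP to B3LYP-D3(BJ)/def2-SVP, -6.2 kcal/mol is the shift of the ethyl member's reaction energy and -5.2 kcal/mol that of the methyl member's; with its sign, the difference is -1.1 kcal/mol before and -0.1 kcal/mol after the change, 1.0 kcal/mol apart.

The count for this class covers 542 pairs built from 654 reactions: one reaction energy shifts by 7.2 kcal/mol and a pair's difference by 0.6 kcal/mol (median sizes); in eight pairs out of ten the difference changes by 1.2 kcal/mol at most; ranking is possible at B3LYP/def2-SVP for 382 pairs: at B3LYP-D3(BJ)/def2-SVP the ranking comes out the same in 344, opposite in 2, too close to call in 36; this pair was itself counted for the class.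

In the case of one more pair from this class, the difference at B3LYP/def2-SVP is kept as the estimate at B3LYP-D3(BJ)/def2-SVP, with 1.2 kcal/mol either way covering eight cases out of ten; the lower member stays the lower in 344 of 382 pairs that can be ranked; a difference changes by 0.6 kcal/mol in the median, a reaction energy on its own shifts by 7.2 kcal/mol: at least twice as much; whether either level is right in itself, these counts do not say.

In this pair the difference changes by 1.0 kcal/mol, within the rule's 1.2 kcal/mol; the ranking that can be given at B3LYP/def2-SVP, with the methyl member lower, is too close to call at B3LYP-D3(BJ)/def2-SVP.

How often such an estimate holds was counted on some computed cases of the class; for further cases it may hold less often.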